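In `O=c1o[cH:4][cH:2][cH:1][cH:3]1`, C3 sits next to the lactone carbonyl carbon and C4 carries the ring oxygen, while C1 and C2 link these two carbons. In `C[C:6](C)=[CH2:5]`, C6 bears two methyl groups and C5 is a methylene end. The step is drawn as `O=c1o[cH:4][cH:2][cH:1][cH:3]1.C[C:6](C)=[CH2:5]>>C[C:6]1(C)[C@H:4]2OC(=O)[C@H:3]([CH:1]=[CH:2]2)[CH2:5]1`. As drawn, from left to right, this step is a Diels-Alder reaction of a 2-pyrone with an alkene. Two bonds form, C3-C5 and C4-C6. C5-C6 drops to a single bond, C3-C1 and C2-C4 each drop to a single bond, and C1-C2 rises to a double bond. A new six-membered carbon ring results, bridged by the lactone group.

The forecaster reasoned that neither partner would bring a strong electronic push. It reasoned that the stabilization of the flat pyrone ring would be lost. The forecaster expected the new C4-C6 bond at the fully substituted C6 to be hard to make. The forecaster concluded that the barrier should stand above that of a simple diene with a simple alkene. For the reaction energy, the forecaster reasoned that two new sigma bonds in place of two pi bonds should release much energy, but it also expected the bridged product and the forfeited ring stabilization to trim that gain.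

One saddle point can be quoted in several ways, so a convention comes first. The level is ωB97M-V/def2-TZVP//B3LYP-D3(BJ)/def2-SVP in the gas phase and the energies are given in electronic energy, unless something else is named; a barrier is counted from the separated molecules. In that convention the calculation finds a 22.9 kcal/mol barrier in electronic energy above the separated molecules at ωB97M-V/def2-TZVP//B3LYP-D3(BJ)/def2-SVP in the gas phase. The blind forecast of 27.0 kcal/mol for the barrier in electronic energy above the separated molecules at ωB97M-V/def2-TZVP//B3LYP-D3(BJ)/def2-SVP in the gas phase lies 4.1 kcal/mol over the calculated value.

The kinds of energy can now be taken in turn. The same saddle point carries a 24.5 kcal/mol barrier in electronic energy with zero-point energy above the separated molecules at ωB97M-V/def2-TZVP//B3LYP-D3(BJ)/def2-SVP in the gas phase. Next comes a 23.7 kcal/mol barrier in enthalpy above the separated molecules at ωB97M-V/def2-TZVP//B3LYP-D3(BJ)/def2-SVP in the gas phase. The free energy of activation is the difference in free energy between the saddle point and its starting species, the quantity that enters the rate of a step. The harmonic treatment yields a 37.7 kcal/mol barrier in free energy (harmonic, 1 atm) above the separated molecules at ωB97M-V/def2-TZVP//B3LYP-D3(BJ)/def2-SVP in the gas phase. Grimme's treatment of the low modes yields a 37.9 kcal/mol barrier in free energy (low modes after Grimme, 1 atm) above the separated molecules at ωB97M-V/def2-TZVP//B3LYP-D3(BJ)/def2-SVP in the gas phase. On the molar standard state, the harmonic treatment gives a 35.8 kcal/mol barrier in free energy (harmonic, 1 M) above the separated molecules at ωB97M-V/def2-TZVP//B3LYP-D3(BJ)/def2-SVP in the gas phase, and the low-mode treatment gives a 36.0 kcal/mol barrier in free energy (low modes after Grimme, 1 M) above the separated molecules at ωB97M-V/def2-TZVP//B3LYP-D3(BJ)/def2-SVP in the gas phase.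

The separated molecules are one starting point, and the minimum at the reactant end of the path is another. From that minimum the computed value is a 28.5 kcal/mol barrier in electronic energy above the complex of the two partners at ωB97M-V/def2-TZVP//B3LYP-D3(BJ)/def2-SVP in the gas phase. The count from the same minimum also comes to a 31.1 kcal/mol barrier in free energy (low modes after Grimme, 1 M) above the complex of the two partners at ωB97M-V/def2-TZVP//B3LYP-D3(BJ)/def2-SVP in the gas phase.

The step leads on to its product. The path closes with a -23.6 kcal/mol reaction energy in electronic energy between the minima at the two ends of the path at ωB97M-V/def2-TZVP//B3LYP-D3(BJ)/def2-SVP in the gas phase. The geometry method gives a -16.7 kcal/mol reaction energy in electronic energy between the minima at the two ends of the path at B3LYP-D3(BJ)/def2-SVP in the gas phase. The two sides show a -29.2 kcal/mol reaction energy in electronic energy between the separate, relaxed molecules of the two sides at ωB97M-V/def2-TZVP//B3LYP-D3(BJ)/def2-SVP in the gas phase. The blind forecast of -23.0 kcal/mol for the reaction energy in electronic energy between the separate, relaxed molecules of the two sides at ωB97M-V/def2-TZVP//B3LYP-D3(BJ)/def2-SVP in the gas phase lies 6.2 kcal/mol over the calculated value.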